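`C[C@H:1]1[CH:5]=[C:4](C2CC2)[CH2:2][C:6]1=[O:8]`

A methyl group sits on C1 and a cyclopropyl group on C4 of a five-membered ring. The carbonyl carbon C6 lies between C1 and the methylene carbon C2, and the ring double bond joins C4 to C5, so C5 links the two substituted ring positions.

The step as drawn is `C[C@H:1]1[CH:5]=[C:4](C2CC2)[CH2:2][C:6]1=[O:8]>>C/[CH:1]=[CH:5]/[C:4](C1CC1)=[CH2:2].[C-:6]#[O+:8]`. As drawn, from left to right, this step is a cheletropic loss of carbon monoxide from a cyclic ketone to a diene.

What has to change? C1-C6 and C2-C6 break, which frees the carbonyl carbon and its oxygen as carbon monoxide. C1-C5 rises to a double bond, C4-C2 rises to a double bond, C5-C4 drops to a single bond, and C6-O8 rises to a triple bond.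

How hard should that be? The forecaster reasoned that two carbon-carbon bonds would have to be stretched far before the new pi bonds developed. The forecaster thought that the methyl group on C1 would weaken C1-C6 slightly. It reasoned that the cyclopropyl group on C4 would conjugate with the emerging diene and lower the product energy a little. Neither effect was expected to be large, and a barrier somewhat below that of the unsubstituted parent was expected.

And the overall balance? The forecaster reasoned that the step would trade two carbon-carbon sigma bonds for a carbon-oxygen triple bond and a conjugated diene. It concluded that the electronic energy would go uphill, since the entropy gain would go uncounted. The forecaster expected the substituted diene to reduce the endothermicity somewhat.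

How high is the saddle point? Unless something else is named, an energy here is an electronic energy at ωB97M-V/def2-TZVP on geometries from B3LYP-D3(BJ)/def2-SVP in the gas phase, and a barrier is counted from the reactant at its lowest located minimum. For this step the calculation gives a barrier of 55.4 kcal/mol in electronic energy above the reactant at its lowest located minimum at ωB97M-V/def2-TZVP//B3LYP-D3(BJ)/def2-SVP in the gas phase. On the height of the saddle point, the blind forecast of 46.0 kcal/mol for the barrier in electronic energy above the reactant at its lowest located minimum at ωB97M-V/def2-TZVP//B3LYP-D3(BJ)/def2-SVP in the gas phase came out 9.4 kcal/mol too low.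

What do the vibrations add? Zero-point energy is the first correction. The computed value is a barrier of 52.8 kcal/mol in electronic energy with zero-point energy above the reactant at its lowest located minimum at ωB97M-V/def2-TZVP//B3LYP-D3(BJ)/def2-SVP in the gas phase.

Enthalpy is the next question. There the calculation reaches a barrier of 53.2 kcal/mol in enthalpy above the reactant at its lowest located minimum at ωB97M-V/def2-TZVP//B3LYP-D3(BJ)/def2-SVP in the gas phase.

The next stop in the series is a barrier of 52.2 kcal/mol in free energy (harmonic, 1 atm) above the reactant at its lowest located minimum at ωB97M-V/def2-TZVP//B3LYP-D3(BJ)/def2-SVP in the gas phase.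

The treatment of low modes after Grimme gives each vibration an entropy between that of a harmonic oscillator and that of a free rotor, closer to the rotor the softer the vibration, while zero-point energy and enthalpy stay harmonic. With that treatment, the climb stands at a barrier of 52.3 kcal/mol in free energy (low modes after Grimme, 1 atm) above the reactant at its lowest located minimum at ωB97M-V/def2-TZVP//B3LYP-D3(BJ)/def2-SVP in the gas phase.

The standard state is the remaining choice. The series ends at a barrier of 52.3 kcal/mol in free energy (low modes after Grimme, 1 M) above the reactant at its lowest located minimum at ωB97M-V/def2-TZVP//B3LYP-D3(BJ)/def2-SVP in the gas phase.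

Where does the step lead? The calculation first returns a 28.7 kcal/mol reaction energy in electronic energy between the minima at the two ends of the path at B3LYP-D3(BJ)/def2-SVP in the gas phase. Beside it stands a 24.8 kcal/mol reaction energy in electronic energy between the minima at the two ends of the path at ωB97M-V/def2-TZVP//B3LYP-D3(BJ)/def2-SVP in the gas phase. Then comes a 24.3 kcal/mol reaction energy in electronic energy between the separate, relaxed molecules of the two sides at ωB97M-V/def2-TZVP//B3LYP-D3(BJ)/def2-SVP in the gas phase. The blind forecast of 19.0 kcal/mol for the reaction energy in electronic energy between the separate, relaxed molecules of the two sides at ωB97M-V/def2-TZVP//B3LYP-D3(BJ)/def2-SVP in the gas phase came out 5.3 kcal/mol too low.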